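Before any barrier is quoted, what exactly is being climbed? The drawing of `FC(F)[CH:9]1[CH:3]=[CH:1][CH2:7][CH:8]=[CH:11]1` shows a six-membered carbon ring with a difluoromethyl group on C9. C9 also carries H9 and lies between C3 and C11. Across the ring stands C7, a methylene carbon, which carries H7. Neither H9 nor H7 remains in `FC(F)[c:9]1[cH:3][cH:1][cH:7][cH:8][cH:11]1`; the two leave as `[H][H]`. Thus H9-C9 breaks, C7-H7 breaks, and H9-H7 forms.

The step drawn here, read from left to right, is a loss of dihydrogen from a cyclohexa-1,4-diene to an arene.

Two things stay open. How high is the saddle point between these structures? And does that height remain one number once the kind of energy is changed, or does each kind need its own entry? A careful reader asks at every stage which kind of energy is meant and what figure belongs to it.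

The level is ωB97M-V/def2-TZVP//B3LYP-D3(BJ)/def2-SVP in the gas phase and the energies are given in electronic energy, unless something else is named; a barrier is counted from the reactant at its lowest located minimum. The starting figure, then, is a barrier of 51.6 kcal/mol in electronic energy above the reactant at its lowest located minimum at ωB97M-V/def2-TZVP//B3LYP-D3(BJ)/def2-SVP in the gas phase.

What happens when zero-point energy enters? Going from electronic energy to electronic energy with zero-point energy at B3LYP-D3(BJ)/def2-SVP in the gas phase lowers the barrier, counted from the reactant at its lowest located minimum, by 5.0 kcal/mol. In that kind of energy the step has a barrier of 46.6 kcal/mol in electronic energy with zero-point energy above the reactant at its lowest located minimum at ωB97M-V/def2-TZVP//B3LYP-D3(BJ)/def2-SVP in the gas phase.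

Does enthalpy give a different figure? The calculation has a barrier of 46.2 kcal/mol in enthalpy above the reactant at its lowest located minimum at ωB97M-V/def2-TZVP//B3LYP-D3(BJ)/def2-SVP in the gas phase.

And free energy, with every vibration treated as harmonic? Here the step has a barrier of 47.1 kcal/mol in free energy (harmonic, 1 atm) above the reactant at its lowest located minimum at ωB97M-V/def2-TZVP//B3LYP-D3(BJ)/def2-SVP in the gas phase.

The soft vibrations deserve a second look. The treatment of low modes after Grimme places the entropy of each vibration between that of a harmonic oscillator and that of a free rotor, the softer vibrations standing closer to the rotor, while zero-point energy and enthalpy stay harmonic. What figure comes out of that treatment? Computed with it, the step has a barrier of 47.0 kcal/mol in free energy (low modes after Grimme, 1 atm) above the reactant at its lowest located minimum at ωB97M-V/def2-TZVP//B3LYP-D3(BJ)/def2-SVP in the gas phase.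

One choice remains to be examined: the standard state. Under the other standard state the harmonic treatment gives a barrier of 47.1 kcal/mol in free energy (harmonic, 1 M) above the reactant at its lowest located minimum at ωB97M-V/def2-TZVP//B3LYP-D3(BJ)/def2-SVP in the gas phase. The treatment after Grimme, under that standard state, gives a barrier of 47.0 kcal/mol in free energy (low modes after Grimme, 1 M) above the reactant at its lowest located minimum at ωB97M-V/def2-TZVP//B3LYP-D3(BJ)/def2-SVP in the gas phase.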